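`N/[N:3]=[C:5](\N)[C:9](=O)[O:2]N`

Two bonds carry this step. O2-N3 forms. C9-O2 breaks. I start from `N/[N:3]=[C:5](\N)[C:9](=O)[O:2]N` and want `N[N:3]([O:2]N)[C:5](N)=[C:9]=O`.

Let me read the connections. O2 sits on the carbonyl carbon C9 and bears an amino group. C9 is bonded to C5. C5 is double-bonded to N3. So O2, C9, C5 and N3 make a chain of four atoms, and O2 has to travel from one end of it to the other. At the saddle point the reacting atoms form a ring of four atoms.

What happens along the chain between the ends? C5-N3 drops to a single bond. C9-C5 rises to a double bond. C9 keeps its carbonyl oxygen, so the product has a carbon with two double bonds. N3 ends up with three single bonds: to its amino group, to O2 and to C5.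

Now I need an energy, and an energy needs a convention. I fix it: what follows is electronic energy at B3LYP-D3(BJ)/def2-SVP in the gas phase wherever nothing else is named, with each barrier counted from the minimum at the reactant end of the path. The saddle point and both minima were optimised at B3LYP-D3(BJ)/def2-SVP. Every other level is a single point on those geometries.

My questions are these. How much does the barrier move when I change the level? Which way does it move each time? I take the levels one by one.

I begin with the same name minus its correction term: going from B3LYP-D3(BJ)/def2-SVP to B3LYP/def2-SVP//B3LYP-D3(BJ)/def2-SVP, in electronic energy in the gas phase, moves the barrier, counted from the minimum at the reactant end of the path, by 0.5 kcal/mol, which counts as about the same.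

Next level in line: going from B3LYP-D3(BJ)/def2-SVP to M06-2X/def2-TZVP//B3LYP-D3(BJ)/def2-SVP, in electronic energy in the gas phase, raises the barrier, counted from the minimum at the reactant end of the path, by 7.5 kcal/mol.

Then the remaining one: going from B3LYP-D3(BJ)/def2-SVP to ωB97M-V/def2-TZVP//B3LYP-D3(BJ)/def2-SVP, in electronic energy in the gas phase, raises the barrier, counted from the minimum at the reactant end of the path, by 4.0 kcal/mol.

The shifts are settled. How high is the barrier itself at each level? I set the values side by side in the same order: with the saddle point and the minima on both sides kept as optimised at B3LYP-D3(BJ)/def2-SVP, the barrier in electronic energy above the minimum at the reactant end of the path in the gas phase comes to 74.0 kcal/mol at B3LYP-D3(BJ)/def2-SVP, 74.5 kcal/mol at B3LYP/def2-SVP, 81.5 kcal/mol at M06-2X/def2-TZVP and 77.9 kcal/mol at ωB97M-V/def2-TZVP.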